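`C[C:9]#[N+:2][O-:7].COc1ccc(C[C:5]#[CH:4])cc1`

A methyl group sits on C9 of the nitrile oxide `CC#[N+][O-]`, and a methylene group bearing a para-methoxyphenyl ring sits on C5 of the terminal alkyne `C#CCc1ccc(OC)cc1`; the reaction as drawn is `C[C:9]#[N+:2][O-:7].COc1ccc(C[C:5]#[CH:4])cc1>>COc1ccc(C[c:5]2[o:7][n:2][c:9](C)[cH:4]2)cc1`. The step drawn here, read from left to right, is a 1,3-dipolar cycloaddition of a nitrile oxide to an alkyne. In the nitrile oxide, C9 is triply bonded to N2, which carries a formal positive charge, and N2 is singly bonded to O7, which carries a formal negative charge. In the alkyne, C4 and C5 share the triple bond; C4, the terminal carbon, carries one hydrogen, and C5 carries the methylene group, whose other bond runs to the benzene ring. The methoxy group stands para to that methylene group. The product `COc1ccc(C[c:5]2[cH:4][c:9](C)[n:2][o:7]2)cc1` is a single molecule with a five-membered ring made up of C5, O7, N2, C9 and C4: one oxygen, one nitrogen and three carbons. Two bonds are new on the product side. C9-C4 links the methyl-bearing carbon of the former nitrile oxide to the hydrogen-bearing end of the alkyne. O7-C5 links the oxygen to the alkyne carbon that bears the methylene group. No bond is gone outright. In a Kekulé drawing of the ring, C9-N2 and C4-C5, both triple on the left, are double bonds. The formal charges of N2 and O7 have no counterpart in the product, which is drawn neutral. The comparison is of electronic energies in the gas phase; both levels are run on one set of geometries, from B3LYP-D3(BJ)/def2-SVP; each reaction energy is taken between the separate, relaxed molecules of the two sides. This step's reaction energy is -83.1 kcal/mol at B3LYP-D3(BJ)/def2-SVP and -78.0 kcal/mol at B3LYP-D3(BJ)/def2-TZVP: the reaction energy shifts by +5.1 kcal/mol. Within the class, over 231 counted steps, shifts run from +5.4 kcal/mol to +7.7 kcal/mol in eight cases of ten, with a median of +6.5 kcal/mol; this step is among those counted and lies under that span. As to a further step of the class, add 6.5 kcal/mol to its reaction energy at B3LYP-D3(BJ)/def2-SVP to estimate the one at B3LYP-D3(BJ)/def2-TZVP, with a margin of 1.2 kcal/mol (how far that span reaches from its median); such a margin covers the move from one level to the other and says nothing of the error left at the second. Applied to this step, the rule turns -83.1 kcal/mol into -76.6 kcal/mol (plus 6.5 kcal/mol); the value computed at B3LYP-D3(BJ)/def2-TZVP is -78.0 kcal/mol; the difference, 1.4 kcal/mol, is outside the margin.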